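`CS[C:7]([O:6][CH2:1][C:4](c1ccco1)=[CH2:3])=[S:8]`

S8-C3 has to be made and O6-C1 has to be broken in `CS[C:7]([O:6][CH2:1][C:4](c1ccco1)=[CH2:3])=[S:8]>>CS[C:7](=[O:6])[S:8][CH2:3][C:4](c1ccco1)=[CH2:1]`.

The step drawn here, read from left to right, is a [3,3] rearrangement of an O-allylic thiono compound to the S-allylic thiolo compound, drawn as one step.

What is the molecule on the left? It is a xanthate ester. Its central carbon C7 carries S8 by a double bond, O6 by a single bond, and a methylsulfanyl group. O6 carries the methylene carbon C1, and C1 is joined to C4, which ends in the terminal methylene carbon C3 through a double bond.

What is the molecule on the right? It is a dithiocarbonate ester, in which C7 bears O6, S8 and the methylsulfanyl group. S8 carries the methylene carbon C3, and C3 is joined to C4.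

What becomes of the other bonds among these atoms? C7-O6 rises to a double bond, and S8-C7 drops to a single bond. C1-C4 rises to a double bond, and C4-C3 drops to a single bond.

What sits at the reacting atoms? C4 bears a furan ring, joined through the ring carbon next to the furan oxygen. C1 and C3 each bear two hydrogens.

Both levels are run on one set of geometries, from B3LYP-D3(BJ)/def2-SVP; a reaction energy is the difference between the reactant and the product, each at its lowest located minimum; electronic energies in the gas phase are used throughout.

For this step the calculation gives a reaction energy of -17.9 kcal/mol at M06-2X/def2-TZVP and of -20.0 kcal/mol at ωB97M-V/def2-TZVP; the shift is -2.1 kcal/mol.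

Over 344 counted steps of this class, the median shift is -1.4 kcal/mol, with eight of ten between -1.8 kcal/mol and -1.1 kcal/mol; this step is among those counted and lies under that span.

With a further step of this class in hand, the estimate of the reaction energy at ωB97M-V/def2-TZVP is the value at M06-2X/def2-TZVP less 1.4 kcal/mol; the margin is 0.4 kcal/mol (how far the span above reaches from its median); such a margin covers the move from one level to the other and says nothing of the error left at the second.

Worked on this step, -17.9 kcal/mol less 1.4 kcal/mol makes -19.3 kcal/mol, against -20.0 kcal/mol at ωB97M-V/def2-TZVP; the difference, 0.7 kcal/mol, is outside the margin.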